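`N#Cc1ccc([C:9]2=[CH:1][CH:7]=[CH:5][CH2:6][S:3](=O)(=O)[CH2:10]2)cc1`

The bonds in question are C6-S3 and C10-S3, in this reaction: `N#Cc1ccc([C:9]2=[CH:1][CH:7]=[CH:5][CH2:6][S:3](=O)(=O)[CH2:10]2)cc1>>N#Cc1ccc([C:9](/[CH:1]=[CH:7]\[CH:5]=[CH2:6])=[CH2:10])cc1.O=[S:3]=O`. As drawn, from left to right, this step is a cheletropic loss of sulfur dioxide from a 2,7-dihydrothiepine 1,1-dioxide to a hexa-1,3,5-triene whose middle double bond is cis along the chain. Both of these bonds break, and no pair of atoms that stands apart in the reactant is joined in the products. The reactant, `N#Cc1ccc([C:9]2=[CH:1][CH:7]=[CH:5][CH2:6][S:3](=O)(=O)[CH2:10]2)cc1`, is a ring of seven atoms, running S3, C6, C5, C7, C1, C9, C10 and back to S3. S3 is the sulfur of a sulfonyl group: it carries two oxygens and sits between two methylene carbons, C6 and C10. The ring has two double bonds as drawn, C5-C7 and C1-C9, joined by the single bond C7-C1. C5, C7 and C1 each bear one hydrogen. C9 bears no hydrogen; its substituent is a phenyl ring with a cyano group in the para position. S3 leaves with both its oxygens as sulfur dioxide, `O=S=O`. The organic product is the open chain `[CH2:6]=[CH:5]/[CH:7]=[CH:1]\[C:9](=[CH2:10])c1ccc(C#N)cc1`. C6-C5, C7-C1 and C9-C10 each rise to a double bond, and C5-C7 and C1-C9 each drop to a single bond. C6 is now a methylene end on C5, and C10 is a methylene end on C9, which bears the cyano-substituted phenyl ring and the chain through C1. Gas phase, electronic energies, barriers from the reactant at its lowest located minimum; the geometries come from B3LYP-D3(BJ)/def2-SVP. This step's barrier reads 21.3 kcal/mol at B3LYP-D3(BJ)/def2-SVP and 26.2 kcal/mol at B3LYP-D3(BJ)/def2-TZVP, a move by +4.9 kcal/mol. The class's own record, 109 steps computed alike: a median move of +4.9 kcal/mol, eight of ten from +4.3 kcal/mol to +5.3 kcal/mol: this step lies inside that span. A next step of this class computed alike: its barrier at B3LYP-D3(BJ)/def2-SVP plus the class's median, give or take 0.6 kcal/mol, is what to expect at B3LYP-D3(BJ)/def2-TZVP: it held in eight of ten or more of these steps. This step's own barriers, 21.3 kcal/mol at B3LYP-D3(BJ)/def2-SVP and 26.2 kcal/mol at B3LYP-D3(BJ)/def2-TZVP, differ by 4.9 kcal/mol; once the median is added the distance is 0.0 kcal/mol (the sum: 26.2 kcal/mol): within the allowance. This step is itself among the 109 steps counted. On the same geometries the more reliable ωB97M-V/def2-TZVP gives this step a barrier of 38.1 kcal/mol.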